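`FC(F)(F)[C@@H:3]1[CH:2]=[N:9][CH2:6]1>>FC(F)(F)/[CH:3]=[CH:2]\[N:9]=[CH2:6]`

`CCOC(=O)[C@H:3]1[CH:2]=[N:9][CH2:6]1>>CCOC(=O)/[CH:3]=[CH:2]\[N:9]=[CH2:6]`

Each of the two reactions drawn here, read from left to right, is a four-electron ring opening of a 1-azetine.

Common to both reactions is a four-membered ring of three carbons and one nitrogen, an azetine with one substituent and one hydrogen on a saturated ring carbon. In this ring, N9 is joined to C2 by a double bond and to C6 by a single bond, and C3 links C2 with C6. The bond that breaks is C3-C6, and no bond forms between atoms that were unconnected. C3-C2 rises to a double bond, N9-C6 rises to a double bond, and C2-N9 drops to a single bond. The one group that differs stands on C3, an atom of the breaking bond: the trifluoromethyl member bears a trifluoromethyl group there, and the ethoxycarbonyl member an ethoxycarbonyl group, attached through its carbonyl carbon. Each product is an open chain running C6, N9, C2, C3, with a methylene end at C6 and the changed group on C3 at the other end. As drawn, that group and N9 stand on the same side of the C3-C2 double bond.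

Gaps of 1.0 kcal/mol or less are left uncalled; the numbers compared are electronic energies in the gas phase; for either member a barrier is the height above the reactant at its lowest located minimum; the energies at both levels rest on the geometries optimised at B3LYP-D3(BJ)/def2-SVP.

At B3LYP-D3(BJ)/def2-SVP, the trifluoromethyl member has a barrier of 37.1 kcal/mol and the ethoxycarbonyl member one of 31.6 kcal/mol, a gap of 5.5 kcal/mol with the ethoxycarbonyl member as the lower.

At B3LYP-D3(BJ)/def2-TZVP one finds a barrier of 35.9 kcal/mol for the trifluoromethyl member and of 30.8 kcal/mol for the ethoxycarbonyl member: the two lie 5.1 kcal/mol apart, and the ethoxycarbonyl member has the lower barrier.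

The barriers move by -1.2 kcal/mol for the trifluoromethyl member and by -0.8 kcal/mol for the ethoxycarbonyl member between B3LYP-D3(BJ)/def2-SVP and B3LYP-D3(BJ)/def2-TZVP; the gap between the two, counted as the ethoxycarbonyl member's barrier less the trifluoromethyl member's, changes from -5.5 kcal/mol to -5.1 kcal/mol, by 0.4 kcal/mol.

With 399 pairs of 336 reactions of this class counted, the sizes of the moves have these medians: 1.3 kcal/mol for a barrier, 0.3 kcal/mol for a gap; for eight of ten gaps the move is 1.0 kcal/mol or less; of the 266 pairs whose gap is called at B3LYP-D3(BJ)/def2-SVP, the order at B3LYP-D3(BJ)/def2-TZVP is the same in 243, the reverse in none and too close to call in 23; this pair is one of those counted.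

If a further pair of this class is in question, what the gap is at B3LYP-D3(BJ)/def2-SVP serves as the estimate at B3LYP-D3(BJ)/def2-TZVP, and eight of ten stay within 1.0 kcal/mol of that; the barriers themselves move at least twice as far: 1.3 kcal/mol in the median against 0.3 kcal/mol; these numbers are on the change of level alone, not on how true either level is.

With 0.4 kcal/mol, the move of this pair's gap lies within the allowance of 1.0 kcal/mol; the pair's order holds: the ethoxycarbonyl member has the lower barrier at B3LYP-D3(BJ)/def2-SVP and at B3LYP-D3(BJ)/def2-TZVP.

How often such an estimate holds was counted on some computed cases of the class; for further cases it may hold less often.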